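How far along its path from reactant to products does the saddle point of this step lie, and where does that place it among the steps of its class?

At the reactant end of the path, before any bond has started to change, there is one molecule, and the step as drawn runs `COC(=O)c1ccc([C:4]2=[C:5](Cl)[C:9](=[O:7])[C:2](=[O:1])[O:3]2)cc1>>COC(=O)c1ccc([C:4]([C:5](Cl)=[C:9]=[O:7])=[O:3])cc1.[C-:2]#[O+:1]`. As drawn, from left to right, this step is a loss of carbon monoxide from a furan-2,3-dione to an alpha-oxoketene.

The reactant is a five-membered ring of four carbons and one oxygen. Going round it, O3 is bonded to C2, C2 to C9, C9 to C5, C5 to C4, and C4 back to O3. C2 carries the carbonyl oxygen O1 and C9 carries the carbonyl oxygen O7, so the two carbonyl groups stand on adjacent ring atoms, joined by C2-C9. With O1 and O3 on it, C2 is the carbonyl carbon of a cyclic ester. C5-C4 is the one double bond drawn between ring atoms. C5 bears a chlorine atom and lies next to both C4 and C9. C4 bears a benzene ring, and that ring carries a methyl ester group para to C4.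

Two bonds break, and both are bonds to C2: O3-C2 and C2-C9. No bond forms between atoms that were apart in the reactant. Cutting these two frees C2 with O1 as carbon monoxide, `[C-:2]#[O+:1]`, drawn with a formal negative charge on C2 and a formal positive charge on O1; C2-O1 is a double bond on the left of the arrow and a triple bond on the right. The ring is gone in the other product, `COC(=O)c1ccc([C:4]([C:5](Cl)=[C:9]=[O:7])=[O:3])cc1`, which is an open chain. O3 stays on C4 alone, and O3-C4 rises to a double bond, which makes C4 a ketone carbon. C5-C4 drops to a single bond. C9-C5 rises to a double bond, which makes C9 the central carbon of the ketene unit. C9-O7 is drawn as a double bond on both sides of the arrow. The chlorine atom stays on C5 and the benzene ring stays on C4, and the methyl ester group stands outside the bonds that change.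

What remains to ask of the path is how far O3-C2 and C2-C9 have each gone at the saddle point, and how this step compares with its class.

Energies are electronic, at B3LYP-D3(BJ)/def2-SVP in the gas phase, counted from the minimum at the reactant end of the path; how far a bond has come means the share made of its change in Wiberg bond order between the path's two ends. The barrier comes to 35.1 kcal/mol, the reaction energy to +25.8 kcal/mol. The saddle point has O3-C2 at 2.17 Å (bond order 0.19) and C2-C9 at 2.15 Å (bond order 0.30). On the mean the two breaking bonds have come 74% of their way at the saddle point; the 158 steps of its class computed alike show a median of 69%, eight of ten between 65% and 74%: this step lies at the upper edge of that span, within a point of its end. Cut in two at their median reaction energy, +18.8 kcal/mol, these steps part so: the less uphill half has its saddle points at a median of 67%, the other half at 72%: in this class the bonds have come less far at the saddle points of the less uphill steps; this step is of the more uphill half. Three classes computed alike, in the order of their median reaction energies, each with that median and with the median of how far the bonds have come at its saddle points: 233 steps of the kind a 1,3-dipolar cycloaddition of a diazo compound to an alkyne: -44.0 kcal/mol, 27%; 165 steps of the kind a hetero-Diels-Alder reaction of a heterodiene with an alkene: -29.0 kcal/mol, 35%; this step's own class, 158 steps: +18.8 kcal/mol, 69%. Over the steps of this step's class the bond in O3-C2's place is the further along at the saddle point in 78 of every 100, the one in C2-C9's place in 0; in 22 the two are level or no call can be made; in this step O3-C2 is the further along. On a next step of this step's class allow for 5 points to either side of the class's median: eight of ten or more of its steps lie within that; less far the less uphill that next step is. With the geometries unchanged, a better level, ωB97M-V/def2-TZVP, gives this step a reaction energy of +18.1 kcal/mol. At ωB97M-V/def2-TZVP the median reaction energy for this step's class would be about +12 kcal/mol in place of +18.8 kcal/mol.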